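The bonds to be made and broken stand between the labelled atoms of `C1C[C@H:8]2[CH2:6][CH2:4][C@@H:7]12>>C1C[CH:8]=[CH:7]1.[CH2:6]=[CH2:4]`: C7-C4, C6-C8, C7-C8 and C4-C6. Sorted by what happens to the bonds, this step stands with steps that start from one molecule, from two public data sets, recomputed at one level, in which likewise two carbon-carbon bonds break and two carbon-carbon single bonds become double bonds. The class takes in which changing bonds share an atom and leaves out all else in a structure; in size the members go up to 10 non-hydrogen atoms. The reactant is a saturated bicyclic hydrocarbon of six carbon atoms, two four-membered rings fused at the C7-C8 bond. C7 and C8 are the ring-fusion carbons, each bonded to three carbon atoms and one hydrogen, and each is drawn as a stereocentre. C7 carries C4, C8 carries C6, and C4 and C6 are methylene carbons joined to each other, each with two hydrogens. Two unlabelled methylene carbons link C7 to C8 in the other ring. Each bond that breaks, C7-C4 and C6-C8, joins a ring-fusion carbon to a labelled methylene carbon, and one molecule gives two. At the saddle point, C4, C6, C7 and C8 form a ring of four atoms. C7-C8 rises to a double bond in the product cyclobutene, where C7 and C8 each bear one hydrogen. C4-C6 rises to a double bond in the second product, ethene, where C4 and C6 each bear two hydrogens. Measured from the minimum at the reactant end of the path, the two barriers share one level, B3LYP-D3(BJ)/def2-SVP in the gas phase, which also gave geometries and harmonic frequencies; in this class one molecule passes through the saddle point. At absolute zero the vibrations still hold energy, the zero-point energy; its change up to the saddle point corrects the electronic barrier. In electronic energy the barrier is 99.3 kcal/mol, with zero-point energy 95.1 kcal/mol: this step's correction comes to -4.2 kcal/mol. Over 63 counted steps of the class: a median correction of -3.1 kcal/mol, -4.4 kcal/mol to -2.0 kcal/mol for four in five; this step's correction lies inside that range. An estimate for a further step of the class: its electronic barrier with 3.1 kcal/mol taken off, give or take 1.3 kcal/mol; at least four counted steps in five bear that out. Here: 96.2 kcal/mol with the median correction, 95.1 kcal/mol by the calculation: 1.1 kcal/mol apart, inside the margin.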